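How high is the pass that carries these two small molecules into a single ring?

The step as drawn is `CCOC(=O)[C:1]#[N+:9][S-:5].C[N:3]=[CH2:4]>>CCOC(=O)[C:1]1=[N:9][S:5][N:3](C)[CH2:4]1`. The step drawn here, read from left to right, is a 1,3-dipolar cycloaddition of a nitrile sulfide to an imine. This way round is one of two ways in which these two partners could add; calculation alone does not settle which way such partners take in an experiment.

What has to change in the drawing? Partner A is `CCOC(=O)[C:1]#[N+:9][S-:5]`, which bears C1, S5 and N9, and partner B is `[CH2:4]=[N:3]C`, which bears N3 and C4. The product is a ring of five atoms. Two bonds form to close it: C1-C4 and S5-N3. The triple bond C1-N9 ends as a double bond, and C4-N3 drops to a single bond. The formal charges on N9 and S5 are gone from the right-hand side.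

Which groups stand at the reacting atoms? The ester group sits on C1, and the methyl group sits on N3. C4 is a bare methylene end, and S5 carries nothing but N9.

How close have the reacting ends drawn at the saddle point? The optimised structure has lengths of 2.09 Å for C1-C4 and 2.67 Å for S5-N3 at the transition state. For comparison, the finished ring has C1-C4 measuring 1.53 Å at the product end of the path and S5-N3 measuring 1.76 Å.

How far has the bonding itself come at that point? By bond order is meant the Wiberg bond order in the IAO basis, by charge the IAO charge, at B3LYP-D3(BJ)/def2-SVP. The new links stand at a bond order of 0.36 for C1-C4 at the transition state and a bond order of 0.26 for S5-N3. The two old multiple bonds, meanwhile, show a bond order of 2.03 for C1-N9 and a bond order of 1.63 for C4-N3.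

Where, then, does this point lie between the two ends? The two forming bonds have made 32% of their change in bond order on average, and the transition state is early. Along the path the bonds change in one stage.

What motion crosses the saddle point? The structure has a single imaginary frequency of 366i cm-1, and of the stretching of the two forming bonds in the imaginary mode, C1-C4 makes up 80%.

Now the height of the pass. Unless something else is named, barriers are counted from the separated molecules and given in electronic energy, in the gas phase, at PBE0-D3(BJ)/def2-TZVP//B3LYP-D3(BJ)/def2-SVP. The calculation gives a barrier of 9.2 kcal/mol in electronic energy above the separated molecules at PBE0-D3(BJ)/def2-TZVP//B3LYP-D3(BJ)/def2-SVP in the gas phase.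

What does it cost to bend each partner into shape, and what comes back once they touch? The 17.0 kcal/mol of electronic energy to distort partner A, the 6.5 kcal/mol of electronic energy to distort partner B and the electronic interaction energy of -15.7 kcal/mol between them add up to the barrier of 7.8 kcal/mol in electronic energy above the separated molecules at B3LYP-D3(BJ)/def2-SVP in the gas phase.

Which way do electrons move between the partners? Across the frontier orbitals, the gap from the HOMO of partner A to the LUMO of partner B at B3LYP-D3(BJ)/def2-SVP, 6.2 eV, is larger than the gap from the HOMO of partner B to the LUMO of partner A at B3LYP-D3(BJ)/def2-SVP, 4.5 eV. In the charges at the saddle point, partner A has given up 0.04 e of charge at the transition state, and partner B has taken up 0.04 e of charge at the transition state.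

Where does the step end? The ring stands at the close of the path with a -44.3 kcal/mol reaction energy in electronic energy between the separate, relaxed molecules of the two sides at PBE0-D3(BJ)/def2-TZVP//B3LYP-D3(BJ)/def2-SVP in the gas phase.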